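Which bonds have to be made and broken in `[H]/[N:4]=[N:3]\[C:7](C)(C)[C:2](C)=O>>[H]/[N:4]=[N+:3](/[C:2](C)=O)[C-:7](C)C`? Sorted by what happens to the bonds, this step stands with steps that start from one molecule, from two public data sets, recomputed alike, in which likewise a carbon-nitrogen bond forms and a carbon-carbon bond breaks. Membership goes by the changing bonds and by which of them share an atom, not by what else the molecule bears; the largest member has 10 non-hydrogen atoms. Start with the reactant, one open-chain molecule. N4 carries a hydrogen and a double bond to N3, and N3 has a single bond to C7. What sits on C7? You find two methyl groups and C2, the carbonyl carbon of an acetyl group, with a methyl group and a doubly bonded oxygen of its own. Now the change: C7-C2 breaks and C2-N3 forms. The acetyl group passes from C7 to N3, its neighbour in the chain. What is new in the product? N3 now bears the acetyl group beside N4 and C7, and it carries a formal positive charge. C7, now bonded to its two methyl groups and N3, carries a formal negative charge. And the saddle point? There C2, N3 and C7 form a ring of three atoms, and N4 lies outside it. Counted from the minimum at the reactant end of the path: electronic energies, gas phase, geometries from B3LYP-D3(BJ)/def2-SVP throughout. At B3LYP/def2-SVP this step's barrier is 41.7 kcal/mol, at B3LYP-D3(BJ)/def2-SVP 42.7 kcal/mol: a move by +1.0 kcal/mol. Of its class 297 steps are computed alike: for them that move has a median of -0.3 kcal/mol, and eight of ten lie between -1.0 kcal/mol and +0.4 kcal/mol: this step lies over the upper end of that span. The class's median move is small, -0.3 kcal/mol, so it is the allowance that counts; the barrier at B3LYP-D3(BJ)/def2-SVP of a next step computed alike is estimated by its barrier at B3LYP/def2-SVP with the class's median added, give or take 0.7 kcal/mol: eight of ten or more of the counted steps lay inside. This step's own barriers, 41.7 kcal/mol at B3LYP/def2-SVP and 42.7 kcal/mol at B3LYP-D3(BJ)/def2-SVP, differ by 1.0 kcal/mol; with the median added the sum reads 41.4 kcal/mol and misses by 1.3 kcal/mol: outside the allowance; for this one step adding the median widens the miss. This step is itself among the 297 steps counted.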